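Look at `C[C@@H:1]1[CH:5]=[C:8](c2ccc([N+](=O)[O-])cc2)[CH2:4][O:7][C:6]1=O>>C/[CH:1]=[CH:5]/[C:8](c1ccc([N+](=O)[O-])cc1)=[CH2:4].O=[C:6]=[O:7]`: C1-C6 breaks, C4-O7 breaks, and what has to be made in their place? As drawn, from left to right, this step is a retro-hetero-Diels-Alder loss of carbon dioxide from a 3,6-dihydro-2-pyranone to a diene.

Start with the reactant. You have a six-membered ring of five carbons and one oxygen: C1, C5, C8, C4, O7 and C6. C6 is the carbonyl carbon of a cyclic ester, joined to O7 in the ring, to C1 and to its own exocyclic oxygen. C1 is a stereocentre and bears a methyl group and one hydrogen. C5 bears one hydrogen and is doubly bonded to C8. C8 carries a para-nitrophenyl group, and C4 is a methylene group between C8 and O7.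

What leaves the ring? C6 with its two oxygens, O7 and the carbonyl oxygen, comes away as carbon dioxide. Breaking C1-C6 and C4-O7 frees that unit at both of its ends. O7-C6 rises to a double bond, the second carbon-oxygen double bond of the small molecule.

And the four ring carbons that remain? C5-C8 drops to a single bond. C1-C5 rises to a double bond, and C8-C4 rises to a double bond. The new diene runs C1, C5, C8, C4: C1 now bears the methyl group and one hydrogen, the methyl group and C8 stand trans across C1-C5 as drawn, and C4 is a terminal methylene group. The stereocentre at C1 is gone.

Which groups stand outside the change? The methyl group stays on C1, the para-nitrophenyl group stays on C8, and the nitro group is the same on both sides of the arrow.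

Both barriers count from the reactant at its lowest located minimum, at B3LYP-D3(BJ)/def2-SVP in the gas phase, with geometries and harmonic frequencies of that level; in this class one molecule passes through the saddle point. Added here is the change in zero-point energy, the energy that a molecule's vibrations keep even at absolute zero. A correction of -2.8 kcal/mol leads from 39.7 kcal/mol in electronic energy to 36.9 kcal/mol with zero-point energy. Four in five of 491 counted reactions of the class show a correction from -2.8 kcal/mol to -2.1 kcal/mol, median -2.5 kcal/mol. A margin of 0.4 kcal/mol around the electronic barrier less 2.5 kcal/mol took in at least four in five of these reactions: keep it for a further reaction. Here: 37.2 kcal/mol with the median correction, 36.9 kcal/mol by the calculation: 0.3 kcal/mol apart, inside the margin.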